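Two bonds have to be made in `Cl[C:2]#[N+:5][N-:9]c1ccccc1.C[C:1]#[C:6]c1ccco1>>C[c:1]1[n:9](-c2ccccc2)[n:5][c:2](Cl)[c:6]1-c1ccco1`, C2-C6 and N9-C1, and no link between atoms has to be broken. The step drawn here, read from left to right, is a 1,3-dipolar cycloaddition of a nitrile imine to an alkyne. The nitrile imine is `Cl[C:2]#[N+:5][N-:9]c1ccccc1`, a chain of C2, N5 and N9. C2 carries a chlorine atom and is joined to N5 by a triple bond, and N5 has the formal positive charge. N5 is singly bonded to N9, which has the formal negative charge and carries a phenyl ring. The alkyne is `C[C:1]#[C:6]c1ccco1`. C6-C1 is its triple bond: C1 carries a methyl group, and C6 carries a furan ring through the ring carbon next to the oxygen. The drawing pairs the atoms in one orientation: C2, the carbon with chlorine, bonds to C6, the carbon with the furan ring, and N9, the nitrogen with the phenyl ring, bonds to C1, the carbon with the methyl group. The new bonds C2-C6 and N9-C1 close the ring of the pyrazole `C[c:1]1[n:9](-c2ccccc2)[n:5][c:2](Cl)[c:6]1-c1ccco1`, which is made up of the three chain atoms and the two alkyne carbons; the formal charges are gone, and C2-N5 and C6-C1 are now ring bonds. Electronic energies in the gas phase, barriers from the separated molecules; both levels on geometries from B3LYP-D3(BJ)/def2-SVP. -9.1 kcal/mol: by so much this step's barrier moves from B3LYP/def2-SVP, 11.2 kcal/mol, to B3LYP-D3(BJ)/def2-SVP, 2.1 kcal/mol. Of its class 112 steps are computed alike: for them that move has a median of -6.0 kcal/mol, and eight of ten lie between -7.6 kcal/mol and -4.8 kcal/mol: this step lies under the lower end of that span. For a next step of this class computed alike, add the class's median to its barrier at B3LYP/def2-SVP and allow 1.6 kcal/mol either way for the barrier at B3LYP-D3(BJ)/def2-SVP: of the steps counted, eight of ten or more bear that out. This step's own barriers, 11.2 kcal/mol at B3LYP/def2-SVP and 2.1 kcal/mol at B3LYP-D3(BJ)/def2-SVP, differ by 9.1 kcal/mol; the sum with the median, 5.2 kcal/mol, is 3.1 kcal/mol off, outside the allowance. None of the 112 steps counted is this step.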